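Read the drawn structures: `C(Br)(=C)C(Nc1cc2cc([C:3](=O)[O-:2])n(C)c2cc1)=O.[CH3:8][Br:5]>>c1([C:3](=O)[O:2][CH3:8])n(c2ccc(NC(C(Br)=C)=O)cc2c1)C.[Br-:5]`. In the substrate, O2 is the charged oxygen of the carboxylate group. Its carbon, C3, stands on a ring carbon next to the ring nitrogen, and that nitrogen bears a methyl group. On the six-membered ring sits an amide whose acyl part holds a bromine atom of its own, on a carbon with a methylene end. That bromine bears no label, and its bond is drawn alike on both sides. In the bromomethane, C8 bears three hydrogens and Br5. Between the two sides O2-C8 forms and C8-Br5 breaks, which gives the ester group and bromide.

The change drawn is an SN2 attack on an alkyl halide by a carboxylate. How high is its barrier? And what becomes of that figure when the kind of energy or the zero of the count is changed?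

Numbers mean gas-phase electronic energy, measured from the isolated molecules, save where noted. The origin of both energies and geometries is OrbMol v2 (a neural network potential). This step has a barrier that comes to 6.5 kcal/mol in electronic energy above the separated molecules. The path began from a single initial conformer.

What happens when electronic energy is replaced by free energy, with low modes treated after Grimme? That treatment counts each vibration as something between an oscillator and a free rotor, closer to the rotor the softer the vibration. Free energy (1 atm, 298 K, Grimme's treatment of low modes) instead of electronic energy lifts the barrier counted from the separate molecules by 12.4 kcal/mol. For this step the free-energy figure is a barrier that comes to 18.9 kcal/mol in free energy above the separated molecules.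

Where does the count begin? Two partners offer two zeros. The second zero puts this step at a barrier that comes to 15.6 kcal/mol in electronic energy above the two partners' complex. Counting from the complex of the two partners instead of the separated molecules adds 9.1 kcal/mol to the electronic barrier. In free energy the second zero gives a barrier that comes to 17.6 kcal/mol in free energy above the complex of both partners. The potential imitates ωB97M-V/def2-TZVPD.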